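Exam question: on the geometries optimised at B3LYP-D3(BJ)/def2-SVP in the gas phase, what do the other levels make of the barrier of the step `CC(=O)O[C:7]1=[CH:4][CH2:5][C:6](=O)[O:9][C@@H:1]1C>>CC(=O)O/[C:7]([CH:4]=[CH2:5])=[CH:1]\C.O=[C:6]=[O:9]`?

The reactant `CC(=O)O[C:7]1=[CH:4][CH2:5][C:6](=O)[O:9][C@@H:1]1C` is a six-membered ring of C7, C4, C5, C6, O9 and C1. C7 carries the acetoxy group and stands in a double bond to C4. C5 is a methylene group next to that double bond and is joined to C6, the carbonyl carbon of the ring. C6 is bonded to the ring oxygen O9, and O9 to C1, which bears a methyl group and one hydrogen and is joined back to C7. The products are `[CH2:5]=[CH:4]/[C:7](=[CH:1]/C)OC(C)=O`, which keeps the acetoxy group and the methyl group, and `O=[C:6]=[O:9]`, built from C6, O9 and the carbonyl oxygen. Two bonds break, C5-C6 and C1-O9. C4-C7 drops to a single bond, C5-C4 and C7-C1 each rise to a double bond, and O9-C6 rises to a double bond as well. As drawn, from left to right, this step is a retro-hetero-Diels-Alder loss of carbon dioxide from a 3,6-dihydro-2-pyranone to a diene.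

The open questions concern this one saddle point. Which way does each level shift its barrier, and by how much? What is the barrier at each level? What are the reaction energies? The saddle point and the minima on both sides were optimised at B3LYP-D3(BJ)/def2-SVP, and every other level is a single point on those geometries. Barriers are counted from the reactant at its lowest located minimum; unless something else is named they are given in electronic energy, in the gas phase, at B3LYP-D3(BJ)/def2-SVP.

Start with the shifts. Going from B3LYP-D3(BJ)/def2-SVP to B3LYP/6-31G(d)//B3LYP-D3(BJ)/def2-SVP, in electronic energy in the gas phase, moves the barrier, counted from the reactant at its lowest located minimum, by 0.3 kcal/mol, which counts as about the same. What does the next level do to the barrier? Going from B3LYP-D3(BJ)/def2-SVP to M06-2X/6-31G(d)//B3LYP-D3(BJ)/def2-SVP, in electronic energy in the gas phase, raises the barrier, counted from the reactant at its lowest located minimum, by 8.8 kcal/mol. One level remains. Going from B3LYP-D3(BJ)/def2-SVP to M06-2X/def2-TZVP//B3LYP-D3(BJ)/def2-SVP, in electronic energy in the gas phase, raises the barrier, counted from the reactant at its lowest located minimum, by 6.3 kcal/mol.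

What are the barriers themselves, level by level? The barrier in electronic energy above the reactant at its lowest located minimum in the gas phase, always with the saddle point and the minima on both sides as optimised at B3LYP-D3(BJ)/def2-SVP, comes to 36.3 kcal/mol at B3LYP-D3(BJ)/def2-SVP, 36.0 kcal/mol at B3LYP/6-31G(d), 45.1 kcal/mol at M06-2X/6-31G(d) and 42.6 kcal/mol at M06-2X/def2-TZVP.

Last, how do the two sides of the step lie against each other at these levels? The calculation has a 1.5 kcal/mol reaction energy in electronic energy between the separate, relaxed molecules of the two sides at B3LYP-D3(BJ)/def2-SVP in the gas phase. Beside it stands a -1.6 kcal/mol reaction energy in electronic energy between the separate, relaxed molecules of the two sides at B3LYP/6-31G(d)//B3LYP-D3(BJ)/def2-SVP in the gas phase. Next comes a 7.1 kcal/mol reaction energy in electronic energy between the separate, relaxed molecules of the two sides at M06-2X/6-31G(d)//B3LYP-D3(BJ)/def2-SVP in the gas phase. The fourth value is a 0.5 kcal/mol reaction energy in electronic energy between the separate, relaxed molecules of the two sides at M06-2X/def2-TZVP//B3LYP-D3(BJ)/def2-SVP in the gas phase.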